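`Cl[Si:9]Cl.COc1cccc([SiH:4](C)C)c1`

Si9-Si4 and Si9-H4 have to form and Si4-H4 has to break, and those three bonds are the whole of the change in `Cl[Si:9]Cl.COc1cccc([SiH:4](C)C)c1>>COc1cccc([Si:4](C)(C)[SiH:9](Cl)Cl)c1`.

The step drawn here, read from left to right, is an insertion of a silylene into the Si-H bond of a hydrosilane.

Read the two sides with care. On the left, Si9 carries two chlorine atoms and nothing else, while Si4 carries two methyl groups, H4 and a benzene ring that also bears a methoxy group. On the right, Si9 holds both chlorine atoms, the former H4 and Si4, and Si4 keeps its methyl groups and its ring. H4 has moved from Si4 to Si9. A drawing gives no energy, though, and a sceptic takes no barrier on trust.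

The saddle point of this change and the minima on both sides were optimised at B3LYP-D3(BJ)/def2-SVP, and every other level below is a single point on those geometries. Three things remain open. How high is the barrier at each level? What is the reaction energy at each? And how far does each barrier stand from the value at the geometry's own level?

A number needs its terms: the setting, unless another is named: electronic energy, B3LYP-D3(BJ)/def2-SVP, the gas phase, with a barrier measured from the separated molecules.

The geometry's own level comes first, and the calculation gives a 10.6 kcal/mol barrier at B3LYP-D3(BJ)/def2-SVP in the gas phase, in electronic energy, above the separated molecules. Is that figure tied to its level? One single point yields a 20.2 kcal/mol barrier at B3LYP/6-31G(d)//B3LYP-D3(BJ)/def2-SVP in the gas phase, in electronic energy, above the separated molecules. A second returns a 19.5 kcal/mol barrier at B3LYP/def2-SVP//B3LYP-D3(BJ)/def2-SVP in the gas phase, in electronic energy, above the separated molecules. The third single point brings an 11.3 kcal/mol barrier at B3LYP-D3(BJ)/6-31G(d)//B3LYP-D3(BJ)/def2-SVP in the gas phase, in electronic energy, above the separated molecules. A fourth comes out with an 11.2 kcal/mol barrier at B3LYP-D3(BJ)/def2-TZVP//B3LYP-D3(BJ)/def2-SVP in the gas phase, in electronic energy, above the separated molecules. The last level on hand has a different functional and a different basis set, and there the saddle point carries an 11.0 kcal/mol barrier at M06-2X/6-311+G(d,p)//B3LYP-D3(BJ)/def2-SVP in the gas phase, in electronic energy, above the separated molecules.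

Now the product side, which a barrier leaves unanswered. The geometry's own level assigns the step a reaction energy of -39.3 kcal/mol at B3LYP-D3(BJ)/def2-SVP in the gas phase, in electronic energy, between the separate, relaxed molecules of the two sides. The first single point gives a reaction energy of -29.2 kcal/mol at B3LYP/6-31G(d)//B3LYP-D3(BJ)/def2-SVP in the gas phase, in electronic energy, between the separate, relaxed molecules of the two sides. From the second comes a reaction energy of -30.3 kcal/mol at B3LYP/def2-SVP//B3LYP-D3(BJ)/def2-SVP in the gas phase, in electronic energy, between the separate, relaxed molecules of the two sides. The third assigns a reaction energy of -38.2 kcal/mol at B3LYP-D3(BJ)/6-31G(d)//B3LYP-D3(BJ)/def2-SVP in the gas phase, in electronic energy, between the separate, relaxed molecules of the two sides. With the fourth, the step has a reaction energy of -36.4 kcal/mol at B3LYP-D3(BJ)/def2-TZVP//B3LYP-D3(BJ)/def2-SVP in the gas phase, in electronic energy, between the separate, relaxed molecules of the two sides. The last level yields a reaction energy of -37.7 kcal/mol at M06-2X/6-311+G(d,p)//B3LYP-D3(BJ)/def2-SVP in the gas phase, in electronic energy, between the separate, relaxed molecules of the two sides.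

That leaves the third question, and each barrier has to be held against the geometry's own level, in the same order. Take the first single point: going from B3LYP-D3(BJ)/def2-SVP to B3LYP/6-31G(d)//B3LYP-D3(BJ)/def2-SVP, in electronic energy in the gas phase, raises the barrier, counted from the separated molecules, by 9.6 kcal/mol. What of the second? Here, going from B3LYP-D3(BJ)/def2-SVP to B3LYP/def2-SVP//B3LYP-D3(BJ)/def2-SVP, in electronic energy in the gas phase, raises the barrier, counted from the separated molecules, by 8.9 kcal/mol. And the third? For this one, going from B3LYP-D3(BJ)/def2-SVP to B3LYP-D3(BJ)/6-31G(d)//B3LYP-D3(BJ)/def2-SVP, in electronic energy in the gas phase, moves the barrier, counted from the separated molecules, by 0.7 kcal/mol: the two values count as about the same. The fourth still has to be checked: going from B3LYP-D3(BJ)/def2-SVP to B3LYP-D3(BJ)/def2-TZVP//B3LYP-D3(BJ)/def2-SVP, in electronic energy in the gas phase, moves the barrier, counted from the separated molecules, by 0.6 kcal/mol: the two values count as about the same. One level remains, and going from B3LYP-D3(BJ)/def2-SVP to M06-2X/6-311+G(d,p)//B3LYP-D3(BJ)/def2-SVP, in electronic energy in the gas phase, moves the barrier, counted from the separated molecules, by 0.4 kcal/mol: the two values count as about the same.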